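`Clc1ccc(/[CH:1]=[S+:4]/[O-:3])cc1.c1coc([C:7]#[CH:9])n1>>Clc1ccc([C@@H:1]2[S:4][O:3][CH:9]=[C:7]2c2ncco2)cc1`

`Clc1ccc(/[CH:1]=[S+:4]/[O-:3])cc1.FC(F)(F)[C:7]#[CH:9]>>FC(F)(F)[C:7]1=[CH:9][O:3][S:4][C@@H:1]1c1ccc(Cl)cc1`

As drawn, from left to right, either reaction is a 1,3-dipolar cycloaddition of a sulfine (a thiocarbonyl oxide) to an alkyne.

One group distinguishes the oxazol-2-yl member from the trifluoromethyl member, and it stands on C7 of the alkyne, an atom that gains a bond. In the oxazol-2-yl member this group is a five-membered ring of three carbons, one oxygen and one nitrogen, bonded to C7 through the ring carbon between the oxygen and the nitrogen. In the trifluoromethyl member it is a carbon bearing three fluorines. C9, the other alkyne carbon, carries a hydrogen. The sulfine is common to both members: C1 carries a hydrogen and a phenyl ring with a chlorine para to C1, C1 is double-bonded to S4, and S4, formally positive, is bonded to O3, formally negative. Two bonds form in each member, C1-C7 and O3-C9, and no bond is drawn as breaking. C1-S4 drops to a single bond, and C7-C9, a triple bond in the alkyne, is a double bond in the product. Each product is a five-membered ring running from C1 through S4, O3, C9 and C7 back to C1, and C1 is a stereocentre in it.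

For either member a barrier is the height above the separated molecules; which barrier is the lower is said only for gaps over 1.0 kcal/mol; all barriers here are electronic energies in the gas phase; no structure is optimised anew for either level: the geometries are those of B3LYP-D3(BJ)/def2-SVP.

At M06-2X/def2-TZVP, the oxazol-2-yl member has a barrier of 17.2 kcal/mol and the trifluoromethyl member one of 15.4 kcal/mol; the trifluoromethyl member's is the lower by 1.8 kcal/mol.

At ωB97M-V/def2-TZVP the barrier is 16.3 kcal/mol for the oxazol-2-yl member and 14.4 kcal/mol for the trifluoromethyl member; the trifluoromethyl member's is the lower by 1.9 kcal/mol.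

The barriers move by -0.9 kcal/mol for the oxazol-2-yl member and by -1.0 kcal/mol for the trifluoromethyl member between M06-2X/def2-TZVP and ωB97M-V/def2-TZVP; taken as the trifluoromethyl member's barrier less the oxazol-2-yl member's, the gap is -1.8 kcal/mol at M06-2X/def2-TZVP and -1.9 kcal/mol at ωB97M-V/def2-TZVP, a move of 0.1 kcal/mol.

For the 566 pairs counted in this class, which 461 reactions make up, by size, the median move is 0.6 kcal/mol for a barrier and 0.2 kcal/mol for a gap, and eight gaps of ten move by 0.5 kcal/mol or less; among the 259 pairs with a called gap at M06-2X/def2-TZVP the order is the same at ωB97M-V/def2-TZVP for 251, the other way round for none and too close to call for 8; this pair is one of those counted.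

If a further pair of this class is in question, the estimate of the gap at ωB97M-V/def2-TZVP is the gap at M06-2X/def2-TZVP, to within 0.5 kcal/mol in eight cases of ten; a barrier by itself moves by 0.6 kcal/mol in the median, at least twice as far as a gap (0.2 kcal/mol); these numbers leave aside how near either level comes to the truth.

Worked on this pair: a move of 0.1 kcal/mol, within the 0.5 kcal/mol that eight of ten keep; the trifluoromethyl member has the lower barrier at M06-2X/def2-TZVP and at ωB97M-V/def2-TZVP alike: the order holds.

How often such an estimate holds was counted on some computed cases of the class; for further cases it may hold less often.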